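Bonds to sort out in `C[C:8]1(C)[N:1]=[N:3][C:4](C#N)(C#N)[S:7]1>>C[C:8](C)=[S+:7][C-:4](C#N)C#N.[N:1]#[N:3]`: C8-N1 and N3-C4 are the two that break, and no pair of atoms that was apart on the left ends up joined on the right.

As drawn, from left to right, this step is a loss of dinitrogen from a 2,5-dihydro-1,3,4-thiadiazole to a reactive thiocarbonyl ylide, which goes on to a thiirane in the Barton-Kellogg olefination.

Left side, one molecule: `C[C:8]1(C)[N:1]=[N:3][C:4](C#N)(C#N)[S:7]1`, a five-membered ring of two carbons, two nitrogens and one sulfur. C8 has four neighbours: two methyl groups, N1 and S7. C4 has four as well: two cyano groups, N3 and S7. N1 and N3 are joined by a double bond, and S7 is the ring's link between the two carbons.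

Right side, two molecules, and the ring is gone. One is `[N:1]#[N:3]`, the dinitrogen, made of N1 and N3 alone; N1-N3 rises to a triple bond. The other is `C[C:8](C)=[S+:7][C-:4](C#N)C#N`, an open chain with S7 between C8 and C4. C8-S7 rises to a double bond, and C8 is left with three neighbours. S7 carries a formal positive charge. C4 is also left with three neighbours, S7 and the two cyano carbons, and carries a formal negative charge. The two formal charges sit on adjacent atoms of a molecule that is neutral overall.

Both levels are run on one set of geometries, from B3LYP-D3(BJ)/def2-SVP; electronic energies in the gas phase are used throughout; reaction energies are differences between the separate, relaxed molecules of the two sides.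

At B3LYP/def2-SVP this step's reaction energy is -19.6 kcal/mol; at B3LYP-D3(BJ)/def2-SVP it is -15.2 kcal/mol, a shift of +4.4 kcal/mol.

In this class, with 31 steps counted, the same change of level shifts the reaction energy by +5.2 kcal/mol in the median, by +3.3 kcal/mol to +6.1 kcal/mol in eight of ten; this step is among those counted and lies inside that span.

On a further step of the class, the estimate of the reaction energy at B3LYP-D3(BJ)/def2-SVP is the value at B3LYP/def2-SVP plus 5.2 kcal/mol, usually to within 1.9 kcal/mol, that span's farthest reach from its median; the margin is on the shift between the two levels alone, not on how accurate either level is.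

This step by the rule: -19.6 kcal/mol plus 5.2 kcal/mol comes to -14.4 kcal/mol, where B3LYP-D3(BJ)/def2-SVP gives -15.2 kcal/mol; 0.8 kcal/mol apart, inside the margin.

How often such an estimate holds was counted on some computed cases of the class; for further cases it may hold less often.

B3LYP-D3(BJ)/def2-SVP puts this step's reaction energy too high: on the same geometries ωB97M-V/def2-TZVP gives -17.8 kcal/mol.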